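`CC(C)N=[CH2:9].O=[C:8]=[NH:4]>>CC(C)/N=[CH:9]\[C:8](=O)[NH2:4]` is the first reaction and `[H]/[N:2]=[N:12]/C.O[C:6](O)=[O:3]>>C[N:12]1[NH:2][O:3][C:6]1(O)O` is the second. Reading a pair like this, I ask the same plain things of each: what goes in, what is on the right that was absent on the left, and which bonds had to change to get there.

On the left of the first reaction stand two partners. One is the imine `CC(C)N=[CH2:9]`: an isopropyl group on nitrogen, and a carbon-nitrogen double bond running out to a methylene end, C9, which carries two hydrogens, one of them named H9. The other is isocyanic acid `O=[C:8]=[NH:4]`, a chain of three heavy atoms held by two double bonds, with C8 in the middle, N4 at one end bearing its hydrogen and an unlabelled oxygen at the other end. Counted off the drawing, the imine has nine bonds to hydrogen, seven of them in the isopropyl group, and the acid has one.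

On the right stands a single molecule, `CC(C)/N=[CH:9]\[C:8](=O)[NH2:4]`. Reading across, C8-C9 forms, and that new bond ties the central carbon of the acid to the imine carbon. C9-H9 breaks and N4-H9 forms, so the hydrogen named H9 has gone from carbon to nitrogen. C8-N4 drops to a single bond, while the oxygen on C8 stays doubly bonded. The carbon-nitrogen double bond of the imine is drawn double on both sides, and the isopropyl group comes through untouched. What is there at the end that was absent at the start is a primary amide: C8 with its oxygen and with N4, which now bears two hydrogens. That amide hangs straight on the imine carbon, and C9 keeps one hydrogen of its own. The two double bonds in a row of the acid are gone. In the transition state the reacting atoms form a ring of four atoms, C9, C8, N4 and H9. The product as drawn has no ring at all: it is an open chain with the isopropyl group at one end and the amide at the other.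

Each barrier is counted from the separated molecules; all stand at ωB97M-V/def2-TZVP on geometries from B3LYP-D3(BJ)/def2-SVP in the gas phase. Zero-point and thermal terms come from a frequency calculation at B3LYP-D3(BJ)/def2-SVP, at 298.15 K. From electronic energy to free energy, the first reaction's barrier in kcal/mol reads 67.4 (electronic energy), 66.1 (zero-point energy added), 65.4 (enthalpy), 76.9 (free energy, harmonic, 1 atm), 75.6 (free energy, low modes after Grimme, 1 M).

The second reaction has two other partners on its left. One is the diazene `[H]/[N:2]=[N:12]/C`: a nitrogen-nitrogen double bond with a methyl group on N12 and one hydrogen on N2. The other is carbonic acid `O[C:6](O)=[O:3]`: a central carbon, C6, with two hydroxyl groups and a carbonyl oxygen, O3. Counted off the drawing, the diazene has four bonds to hydrogen and the acid two, one on each hydroxyl group.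

On the right stands one molecule, `C[N:12]1[NH:2][O:3][C:6]1(O)O`. Two new bonds tie the partners to each other: N12-C6 forms and N2-O3 forms. C6-O3 drops to a single bond, and N12-N2 drops to a single bond. Neither is lost, so the drawing has two bonds forming and none breaking. Every hydrogen stays where it was: the one on N2 stays on N2, the methyl group stays on N12 and both hydroxyl groups stay on C6. What is new at the end is a ring of four atoms, running N12, N2, O3, C6 and back to N12. C6 carries both hydroxyl groups and N12 the methyl group, and the product has no double bond left anywhere. In the transition state the reacting atoms form a ring of four atoms, and these are the same four atoms that stay joined in the product.

The second reaction's barrier in kcal/mol: electronic energy 67.5; with zero-point energy 68.7; enthalpy 67.7; free energy (harmonic, 1 atm) 80.8; free energy (low modes after Grimme, 1 M) 78.9.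

Each drawing puts two molecules on the left and one on the right. From 1 atm to 1 M both free-energy barriers fall by 1.9 kcal/mol at 298.15 K (RT ln 24.46): in each reaction two molecules become one saddle point. Apart from the standard state, the last step moves the first reaction's barrier by about +0.5 and the second's by about 0.0 kcal/mol: the low modes' treatment after Grimme.

Back at the drawings, each reaction ends with a new bond on the central carbon of its acid: to carbon in the imine case, to nitrogen in the diazene case. Each one also takes a double bond of the acid partner down to a single bond: to nitrogen in isocyanic acid, to oxygen in carbonic acid. The imine keeps its own double bond, whereas the diazene gives its own up to a single bond. The imine reaction makes an open chain and the diazene reaction closes a ring. The heavy atoms can be counted too: eight in the imine reaction, seven in the diazene reaction, with more oxygen in the diazene reaction and more carbon in the imine reaction.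

Put the two drawings next to each other and in the first reaction a hydrogen is among the atoms whose bonds form or break, in the second reaction none is; both start from two molecules and end as one; the two are paired because their electronic barriers lie within 5.0 kcal/mol, their heavy atoms within three, they share no molecule and are not of one class. The two barriers, within 1.0 kcal/mol of each other in electronic energy, lie 3.3 kcal/mol apart in free energy (low modes after Grimme, 1 M), the second reaction's the higher. Zero-point energy changes the first reaction's barrier less the second's by -2.5, the step to enthalpy by +0.3, the step to free energy by -1.6 and the last step by +0.6 kcal/mol: -3.2 kcal/mol in all, from -0.1 kcal/mol in electronic energy to -3.3 kcal/mol in free energy (low modes after Grimme, 1 M); a plus raises the first reaction's barrier against the second's. Of the four steps zero-point energy moves the gap most; that step leads in 57 of every 100 pairs of this kind (a hydrogen at the changing bonds in one reaction alone; both from two molecules to one) drawn as this one is, computed alike, in which one step leads at all; what zero-point energy gives, the last step takes back in part. Zero-point energy shifts the first reaction's barrier by -1.3 and the second reaction's by +1.2 kcal/mol; 2.5 kcal/mol lies between the two steps, and the lower one is the first reaction's.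

The bond that breaks, C9-H9, sits on the imine carbon of the drawing, at the methylene end of the imine, the same carbon that takes the new amide group. Above 2,500 cm-1 the first reaction has ten modes in the two separate molecules and nine at the saddle point, the second six and six; in both the first count equals the number of bonds to hydrogen atoms; the first reaction has one such mode fewer at its saddle point and one bond to hydrogen that breaks, C9-H9; the second reaction has none fewer and none that breaks. Taking the stretches of the bonds to hydrogen in both drawings apart from everything else, of the two zero-point steps the modes above 2,500 cm-1 give -4.6 in the first reaction and +0.4 kcal/mol in the second, 5.0 kcal/mol apart, the lower in the first reaction; all other modes together give +3.3 in the first and +0.8 kcal/mol in the second. The imine with isocyanic acid hands a hydrogen from carbon to nitrogen, and the diazene with carbonic acid leaves each hydrogen on its atom: in this pair, as in 67 of 100 of its kind, the lower zero-point step is that of the reaction with a hydrogen among the atoms whose bonds form or break; here every pair of the kind is counted, whichever step leads, and only the two zero-point steps are compared. In the first reaction one stretch of a bond to hydrogen, a mode above 2,500 cm-1, is there in the two separate molecules and not at the saddle point: that of the bond that breaks; its zero-point energy comes off the barrier; the modes above 2,500 cm-1 put 5.0 kcal/mol between the two zero-point steps, and all other modes together take back 2.5 kcal/mol of it.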